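The forecaster could see the structures and the bonds that change, and it could see no number of the calculation. The step as drawn is `C=C/[CH:2]=[N+:7](/C)[CH2-:3].CO[C:6]#[CH:4]>>C=C[C@@H:2]1[N:7](C)[CH2:3][CH:4]=[C:6]1OC`.

The step drawn here, read from left to right, is a 1,3-dipolar cycloaddition of an azomethine ylide to an alkyne.

Partner A is `C=C/[CH:2]=[N+:7](\[CH2-:3])C`, which bears C2, C3 and N7, and partner B is `[CH:4]#[C:6]OC`, which bears C4 and C6. In partner A, C2 carries the vinyl group, C3 is a methylene end, and N7 stands between them with its methyl group. In partner B, C6 carries the methoxy group and C4 a hydrogen. The two new bonds are C2-C6 and C3-C4, and the product holds a five-membered ring of C2, N7, C3, C4 and C6. The triple bond C6-C4 becomes a double bond and the double bond C2-N7 becomes a single bond in the product as drawn.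

The opening question is how high the barrier would be. The forecaster judged both partners to be electron-rich. It expected a mediocre orbital match from that pairing, and it reasoned that this should push the barrier up. Against that, the forecaster thought a small alkyne and a reactive ylide should hold the barrier back. Weighing the two, it settled on a definite figure above the complex.

The next question is how the two forming bonds would differ at the saddle point. The forecaster reasoned that the bare methylene end C3 and the unsubstituted C4 should approach freely, so that C3-C4 would be the shorter and more advanced bond. It thought that the methoxy oxygen would push electron density onto C4 and, mistakenly, that this would leave C6 the less electrophilic alkyne carbon, when C6 is in fact the more electrophilic one; from that premise it reasoned that C2-C6 would stay the longer of the pair.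

The remaining question is where on the path the transition state would sit. The forecaster reasoned that a step forming two sigma bonds and a ring should be strongly exothermic. It argued that the saddle point should then come before the midpoint of bond formation. It concluded that the transition state would be early.

Energies come in here, and with them a convention: unless something else is named, an energy here is an electronic energy at ωB97M-V/def2-TZVP on geometries from B3LYP-D3(BJ)/def2-SVP in the gas phase and a barrier is counted from the complex of the two partners. For the whole step the calculation has a -86.9 kcal/mol reaction energy in electronic energy between the minima at the two ends of the path at ωB97M-V/def2-TZVP//B3LYP-D3(BJ)/def2-SVP in the gas phase. Reaching the saddle point takes a barrier that comes to 6.8 kcal/mol in electronic energy above the complex of the two partners at ωB97M-V/def2-TZVP//B3LYP-D3(BJ)/def2-SVP in the gas phase. The blind forecast of 14.0 kcal/mol for the barrier in electronic energy above the complex of the two partners at ωB97M-V/def2-TZVP//B3LYP-D3(BJ)/def2-SVP in the gas phase lies 7.2 kcal/mol over the calculated value.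

Now the geometry of that saddle point. The optimised structure carries a single imaginary frequency of 313i cm-1. In it stands C2-C6 measuring 2.43 Å at the transition state. The forecast of 2.45 Å for C2-C6 is 0.02 Å longer than the calculated value and counts as a hit. The other forming bond comes in with C3-C4 measuring 2.53 Å. The forecast of 2.20 Å for C3-C4 is 0.33 Å shorter than the calculated value. The guess that C3-C4 would be the shorter of the two forming bonds does not hold. The new ring closes with C2-C6 measuring 1.51 Å at the product end of the path and C3-C4 measuring 1.50 Å.

How far have the bonds come at the saddle point? The charges are IAO charges and the bond orders are of Wiberg's kind, in the IAO basis, at B3LYP-D3(BJ)/def2-SVP. The computed structure has a bond order of 0.18 for C2-C6 at the transition state and a bond order of 0.21 for C3-C4. The bonds of the reacting frame stand at a bond order of 1.27 for C2-N7, a bond order of 1.36 for N7-C3 and a bond order of 2.53 for C6-C4. C2-C6 has made 18% of its change in bond order, and C3-C4 has made 20% of its change in bond order. C3-C4 and C2-C6 are about equally far along at the transition state. The two forming bonds have made 19% of their change in bond order on average at the transition state, and along the path the bonds change in one stage.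

How much charge has moved between the partners by then? Partner A has given up 0.13 e of charge at the transition state, and partner B has taken up 0.13 e of charge at the transition state.

On the place of the saddle point along the path: the blind forecast that the transition state would be early holds: the transition state is early.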